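In `C=[CH:4][C@@H:3](C)[C:8](=O)[NH:2]C` the carbon C3 bears a methyl group, a hydrogen, the vinyl carbon C4 and the carbonyl carbon C8. C8 carries its oxygen and the nitrogen N2, and N2 in turn holds a hydrogen and a methyl group. C4 is one end of a terminal carbon-carbon double bond whose other end is a methylene group. The products are `C[CH:3]=[C:8]=O` and `C=[CH:4][NH:2]C`. In the second of these the vinyl group stands on nitrogen; in the other, C3 and C8 remain linked and C8 keeps its oxygen. Reading the two sides against each other gives the bonds that change. N2-C4 forms. C3-C4 breaks, and N2-C8 breaks. C3-C8 rises to a double bond. The vinyl group thus passes from carbon to nitrogen while the amide linkage is cut, and one molecule becomes two. The atoms N2, C4, C3 and C8 are joined in sequence once the new bond is counted, and at the saddle point the reacting atoms form a ring of four atoms. The methyl groups on C3 and N2, the carbonyl oxygen and the methylene end of the vinyl group lie outside this set of four and keep their bonds as drawn. The saddle point and the minima on both sides of it were optimised at B3LYP-D3(BJ)/def2-SVP in the gas phase. Every other level enters as a single point on those structures. How high is the barrier for exchanging these bonds within one step? What does the splitting into two fragments cost between the two ends of the path? How does each number depend on the level chosen? For what comes next, energies are given in electronic energy at B3LYP-D3(BJ)/def2-SVP in the gas phase, unless something else is named, and a barrier is counted from the minimum at the reactant end of the path. At the geometry's own level the calculation finds an 86.1 kcal/mol barrier in electronic energy above the minimum at the reactant end of the path at B3LYP-D3(BJ)/def2-SVP in the gas phase. The accompanying energy balance is a 34.5 kcal/mol reaction energy in electronic energy between the minima at the two ends of the path at B3LYP-D3(BJ)/def2-SVP in the gas phase. The level with the dispersion term left out and the basis set kept comes next, with an 86.3 kcal/mol barrier in electronic energy above the minimum at the reactant end of the path at B3LYP/def2-SVP//B3LYP-D3(BJ)/def2-SVP in the gas phase. In terms of the shift, set against B3LYP-D3(BJ)/def2-SVP, B3LYP/def2-SVP//B3LYP-D3(BJ)/def2-SVP moves the barrier, counted from the minimum at the reactant end of the path, by 0.1 kcal/mol, which counts as about the same, both in electronic energy in the gas phase. Between the end points this level has a 32.7 kcal/mol reaction energy in electronic energy between the minima at the two ends of the path at B3LYP/def2-SVP//B3LYP-D3(BJ)/def2-SVP in the gas phase. The remaining level differs in both functional and basis set, and it yields an 87.1 kcal/mol barrier in electronic energy above the minimum at the reactant end of the path at ωB97M-V/def2-TZVP//B3LYP-D3(BJ)/def2-SVP in the gas phase. Its energy balance is a 35.1 kcal/mol reaction energy in electronic energy between the minima at the two ends of the path at ωB97M-V/def2-TZVP//B3LYP-D3(BJ)/def2-SVP in the gas phase. For the barrier, set against B3LYP-D3(BJ)/def2-SVP, ωB97M-V/def2-TZVP//B3LYP-D3(BJ)/def2-SVP moves the barrier, counted from the minimum at the reactant end of the path, by 1.0 kcal/mol, which counts as about the same, both in electronic energy in the gas phase.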